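In `N/[CH:5]=[C:1](/N)C[C:7](=O)[OH:8]>>N[CH:5]([OH:8])[C:1]1(N)C[C:7]1=O`, the bonds to be made are C7-C1 and C5-O8, and the bond to be broken is C7-O8. What changes in this step is this: a carbon-carbon bond forms, a carbon-oxygen bond forms, a carbon-oxygen bond breaks and a carbon-carbon double bond becomes a single bond; the class of this step holds steps that start from one molecule, taken from a public data set and computed anew, that share one pattern of such changes with it. Of a structure only the changing bonds, and which of them have an atom in common, decide on membership; 10 non-hydrogen atoms is the largest member's size. The reactant `N/[CH:5]=[C:1](/N)C[C:7](=O)[OH:8]` is an open-chain carboxylic acid. Its carboxyl carbon C7 bears the carbonyl oxygen and the hydroxyl oxygen O8, and a methylene group links C7 to C1. C1 and C5 are the two carbons of the double bond: C1 bears an amino group and the methylene group, and C5 bears an amino group and one hydrogen. In this step C1-C5 drops to a single bond. At the saddle point the reacting atoms C1, C5, O8 and C7 form a ring of four atoms. The product `N[CH:5]([OH:8])[C:1]1(N)C[C:7]1=O` is a cyclopropanone, its new ring of three atoms made up of C1, C7 and the methylene carbon, with C7 as the ketone carbon. C5 stands outside that ring as a substituent on C1, next to the amino group of C1, and now bears the hydroxyl oxygen O8 beside its own amino group and hydrogen. Gas phase, electronic energies, barriers from the minimum at the reactant end of the path; the geometries come from B3LYP-D3(BJ)/def2-SVP. At M06-2X/def2-TZVP this step's barrier is 80.9 kcal/mol, at ωB97M-V/def2-TZVP 78.7 kcal/mol: a move by -2.2 kcal/mol. In its class, 125 steps computed alike, the same change comes to -2.7 kcal/mol in the median and to between -3.8 kcal/mol and -1.8 kcal/mol in eight of ten: this step lies inside that span. The rule to carry over to a next step of this class computed alike: barrier at M06-2X/def2-TZVP plus the class's median gives the barrier at ωB97M-V/def2-TZVP, within 1.1 kcal/mol for eight of ten or more of the steps counted. Left as it stands, this step's 80.9 kcal/mol at M06-2X/def2-TZVP lies 2.2 kcal/mol from its barrier at ωB97M-V/def2-TZVP; adding the median gives 78.2 kcal/mol and leaves 0.5 kcal/mol: within the allowance. This step is itself among the 125 steps counted.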